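The question is how high the barrier of the step `O=C[c:3]1[cH:9][cH:4]o[cH:7]1.Fc1ccc([CH:1]=[O:8])cc1>>O=C[C:3]1=[CH:9][C@H:4]2O[C@@H:7]1[O:8][C@H:1]2c1ccc(F)cc1` is, and on what that number depends.

Two bonds have to be made: C4-C1 joins the ring carbon C4 to the carbonyl carbon C1 of the fluorinated partner, and C7-O8 joins the ring carbon C7 to the carbonyl oxygen O8. C1-O8 drops to a single bond. C3-C7 and C4-C9 each drop to a single bond, and C9-C3 rises to a double bond. In the product C7 carries both the old ring oxygen and O8, and C3 keeps its formyl group. As drawn, from left to right, this step is a hetero-Diels-Alder reaction of a diene with a heterodienophile. The transition state is endo, and its reacting atoms form a ring of six atoms.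

How high does the saddle point lie? How far does that height move from one kind of energy to the next? And how far does it move with the starting point of the count?

Unless something else is named, barriers are counted from the separated molecules and given in electronic energy, in the gas phase, at ωB97M-V/def2-TZVP//B3LYP-D3(BJ)/def2-SVP. The calculation assigns the step a 27.4 kcal/mol barrier above the separated molecules, in electronic energy at ωB97M-V/def2-TZVP//B3LYP-D3(BJ)/def2-SVP in the gas phase. Vibration enters next, through the zero-point term, and the step then shows a 28.5 kcal/mol barrier above the separated molecules, in electronic energy with zero-point energy at ωB97M-V/def2-TZVP//B3LYP-D3(BJ)/def2-SVP in the gas phase.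

The enthalpy of activation is the difference in enthalpy between the saddle point and the starting point of the count, at a given temperature and with the thermal energy of the molecules included. On that footing the step shows a 28.0 kcal/mol barrier above the separated molecules, in enthalpy at ωB97M-V/def2-TZVP//B3LYP-D3(BJ)/def2-SVP in the gas phase. Turning to free energy, the step carries a 41.4 kcal/mol barrier above the separated molecules, in free energy (harmonic, 1 atm) at ωB97M-V/def2-TZVP//B3LYP-D3(BJ)/def2-SVP in the gas phase. A different treatment of the low modes gives a 42.5 kcal/mol barrier above the separated molecules, in free energy (low modes after Grimme, 1 atm) at ωB97M-V/def2-TZVP//B3LYP-D3(BJ)/def2-SVP in the gas phase. The standard state is the remaining setting to vary. With the harmonic treatment the new standard state brings a 39.5 kcal/mol barrier above the separated molecules, in free energy (harmonic, 1 M) at ωB97M-V/def2-TZVP//B3LYP-D3(BJ)/def2-SVP in the gas phase. With the low-mode treatment it brings a 40.6 kcal/mol barrier above the separated molecules, in free energy (low modes after Grimme, 1 M) at ωB97M-V/def2-TZVP//B3LYP-D3(BJ)/def2-SVP in the gas phase.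

All of these count from the separated molecules. The two partners also form a complex, and that complex is a starting point of its own. Counted from it, the step has a 33.7 kcal/mol barrier above the complex of the two partners, in electronic energy at ωB97M-V/def2-TZVP//B3LYP-D3(BJ)/def2-SVP in the gas phase. In free energy the same zero brings a 35.6 kcal/mol barrier above the complex of the two partners, in free energy (low modes after Grimme, 1 M) at ωB97M-V/def2-TZVP//B3LYP-D3(BJ)/def2-SVP in the gas phase. How far apart do the two zeros lie? Counted from the complex of the two partners the barrier in electronic energy at B3LYP-D3(BJ)/def2-SVP in the gas phase is 8.1 kcal/mol higher than counted from the separated molecules. Keep basis-set superposition in mind: with a double-zeta basis, partners that sit close use each other's basis functions, so the complex and the saddle point both come out a few kcal/mol too low relative to the separated molecules.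

Where does the step lead? The path ends with a 20.5 kcal/mol reaction energy between the minima at the two ends of the path, in electronic energy at B3LYP-D3(BJ)/def2-SVP in the gas phase. The same path carries a 13.6 kcal/mol reaction energy between the minima at the two ends of the path, in electronic energy at ωB97M-V/def2-TZVP//B3LYP-D3(BJ)/def2-SVP in the gas phase.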